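`C[O:3][CH:2](N)/[C:5](N)=[N:6]/O`

Bonds that have to be made and broken run among four labelled atoms, C2, O3, C5 and N6, of the reaction `C[O:3][CH:2](N)/[C:5](N)=[N:6]/O>>C[O:3][C:5]1(N)[N:6](O)[CH:2]1N`. The steps classed with this one are steps that start from one molecule, taken from a public data set and computed anew; they share one pattern of bonds with it: a carbon-nitrogen bond forms, a carbon-oxygen bond forms, a carbon-oxygen bond breaks and a carbon-nitrogen double bond becomes a single bond. The class takes in which changing bonds share an atom and leaves out all else in a structure; in size the members go up to 9 non-hydrogen atoms. The reactant is a single open-chain molecule with no ring. C2 is a saturated carbon that carries one hydrogen, an amino group and O3, the oxygen of a methoxy group, and it is joined to C5. C5 carries another amino group and a double bond to N6, and N6 bears a hydroxyl group; the drawing gives a defined geometry at that double bond and none at C2. C2-O3 breaks and the new bond C5-O3 forms, so the methoxy group passes from C2 to C5. C2-N6 forms, and C5-N6 drops to a single bond. At the saddle point the reacting atoms form a ring of four atoms. The product holds a new three-membered ring of C2, C5 and N6; C5 in it bears the methoxy group and an amino group, C2 a hydrogen and an amino group, and N6 the hydroxyl group. Geometries from B3LYP-D3(BJ)/def2-SVP; on them electronic energies in the gas phase, barriers from the minimum at the reactant end of the path. At B3LYP-D3(BJ)/def2-SVP this step's barrier is 59.8 kcal/mol, at ωB97M-V/def2-TZVP 63.2 kcal/mol: a move by +3.4 kcal/mol. For that change the class's median is +0.9 kcal/mol over 74 steps computed alike; eight of ten lie between -3.3 kcal/mol and +3.1 kcal/mol; this step lies over the upper end of that span. A median move of +0.9 kcal/mol against an allowance of 4.2 kcal/mol: on a next step of this class computed alike the median settles little; the barrier at B3LYP-D3(BJ)/def2-SVP with the median added came within that allowance of the barrier at ωB97M-V/def2-TZVP in eight of ten or more of these steps. This step itself: 59.8 kcal/mol at B3LYP-D3(BJ)/def2-SVP against 63.2 kcal/mol at ωB97M-V/def2-TZVP, 3.4 kcal/mol apart; with the median added 60.7 kcal/mol, 2.5 kcal/mol apart: within the allowance; the allowance is the longer of the span's two sides from the median, so a step beyond the end nearer the median can still lie within the allowance. This step is one of the 74 steps counted.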